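`C/[CH:9]=[N+:5](/C)[O-:1].C1COC(C[C:3]#[CH:6])O1`

Take the ring of atoms in which the bonds change: C9, N5, O1, C6 and C3, five atoms in all. Here is the step as drawn: `C/[CH:9]=[N+:5](/C)[O-:1].C1COC(C[C:3]#[CH:6])O1>>C[C@H:9]1[N:5](C)[O:1][CH:6]=[C:3]1CC1OCCO1`. What can you read off the left side? C9 is doubly bonded to N5, N5 carries a positive charge, and O1, attached to N5, carries a negative one. C3 and C6 share a triple bond, and C6 is the terminal carbon. The alkyne's side chain, a methylene group ending in a ring that holds two oxygen atoms, stays as drawn. Now read across to the right side. Two bonds form, C9-C3 and O1-C6. C9-N5 drops to a single bond, and C3-C6 ends as the double bond of the new ring.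

The step drawn here, read from left to right, is a 1,3-dipolar cycloaddition of a nitrone to an alkyne.

So how high is the pass between the two sides? And when you quote that height, which number do you mean? One saddle point can carry several numbers, all of them correct, so we need a convention. Here it is: unless the sentence names something else, read every energy as electronic energy at ωB97M-V/def2-TZVP on geometries from B3LYP-D3(BJ)/def2-SVP in the gas phase and every barrier as measured from the separated molecules.

What does the calculation give for the bare electronic energy? You get a barrier that comes to 15.6 kcal/mol above the separated molecules, in electronic energy at ωB97M-V/def2-TZVP//B3LYP-D3(BJ)/def2-SVP in the gas phase. Now bring in the zero-point energy. The same saddle point then stands at a barrier that comes to 17.2 kcal/mol above the separated molecules, in electronic energy with zero-point energy at ωB97M-V/def2-TZVP//B3LYP-D3(BJ)/def2-SVP in the gas phase. Enthalpy is the next kind, and here you find a barrier that comes to 16.5 kcal/mol above the separated molecules, in enthalpy at ωB97M-V/def2-TZVP//B3LYP-D3(BJ)/def2-SVP in the gas phase. Set that beside the bare electronic energy at the geometry level: going from electronic energy to enthalpy at B3LYP-D3(BJ)/def2-SVP in the gas phase moves the barrier, counted from the separated molecules, by 0.9 kcal/mol: the two values count as about the same.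

What about free energy? The computed value is a barrier that comes to 30.7 kcal/mol above the separated molecules, in free energy (harmonic, 1 atm) at ωB97M-V/def2-TZVP//B3LYP-D3(BJ)/def2-SVP in the gas phase. At the geometry level, going from electronic energy to free energy (harmonic, 1 atm) at B3LYP-D3(BJ)/def2-SVP in the gas phase raises the barrier, counted from the separated molecules, by 15.1 kcal/mol.

Next come the low modes. The treatment after Grimme gives each vibration an entropy between that of a harmonic oscillator and that of a free rotor, closer to the rotor the softer the vibration, while zero-point energy and enthalpy stay harmonic. With this treatment, you have a barrier that comes to 31.2 kcal/mol above the separated molecules, in free energy (low modes after Grimme, 1 atm) at ωB97M-V/def2-TZVP//B3LYP-D3(BJ)/def2-SVP in the gas phase.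

And the standard state? Take the harmonic modes again, and you arrive at a barrier that comes to 28.8 kcal/mol above the separated molecules, in free energy (harmonic, 1 M) at ωB97M-V/def2-TZVP//B3LYP-D3(BJ)/def2-SVP in the gas phase. With the low modes after Grimme, the figure is a barrier that comes to 29.3 kcal/mol above the separated molecules, in free energy (low modes after Grimme, 1 M) at ωB97M-V/def2-TZVP//B3LYP-D3(BJ)/def2-SVP in the gas phase.

Where does the step lead? The path shows a reaction energy of -40.5 kcal/mol between the minima at the two ends of the path, in electronic energy at B3LYP-D3(BJ)/def2-SVP in the gas phase. The step has a reaction energy of -41.9 kcal/mol between the minima at the two ends of the path, in electronic energy at ωB97M-V/def2-TZVP//B3LYP-D3(BJ)/def2-SVP in the gas phase.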